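Which bonds form across this step, and what stands at its reacting atoms? The step is `COC(=O)[c:9]1c(=O)o[cH:4][cH:3][cH:7]1.C[C:6](F)=[CH2:8]>>COC(=O)[C@:9]12C(=O)O[C@H:4]([CH:3]=[CH:7]1)[C@:6](C)(F)[CH2:8]2`. As drawn, from left to right, this step is a Diels-Alder reaction of a 2-pyrone with an alkene. The pyrone `COC(=O)[c:9]1[cH:7][cH:3][cH:4]oc1=O` is a six-membered ring. C9 carries the methyl ester group and stands next to the lactone carbonyl carbon of the ring, and its other ring neighbour, C7, bears one hydrogen. C4 is bonded to the ring oxygen and bears one hydrogen, and C3, which lies between C4 and C7, also bears one hydrogen. In the alkene `[CH2:8]=[C:6](C)F`, C6 bears a fluorine and a methyl group, and C8 is a methylene end. Two bonds form in this step: C9-C8 and C4-C6. No bond breaks as drawn. In the former pyrone ring, C9-C7 drops to a single bond, C3-C4 drops to a single bond, and C7-C3 rises to a double bond. In the former alkene, C8-C6 drops to a single bond. The product `COC(=O)[C@@:9]12[CH:7]=[CH:3][C@@H:4](OC1=O)[C@:6](C)(F)[CH2:8]2` is bicyclic: C9 and C4 are joined by three bridges of two atoms each, namely C7 and C3, the lactone carbonyl carbon and the ring oxygen, and C8 and C6. C9 has no hydrogen and four carbon neighbours. C6 has the fluorine and three carbon neighbours. As drawn, the product carries defined configurations at C9, C4 and C6. All energies are electronic energies in the gas phase; one set of geometries, optimised at B3LYP-D3(BJ)/def2-SVP, serves both levels; by reaction energy is meant the difference between the separate, relaxed molecules of the two sides. This step's reaction energy is -27.3 kcal/mol at M06-2X/def2-TZVP and -31.4 kcal/mol at ωB97M-V/def2-TZVP: the reaction energy shifts by -4.1 kcal/mol. For this class (317 counted steps), the same change of level shifts the reaction energy by -4.1 kcal/mol in the median, by -4.7 kcal/mol to -3.5 kcal/mol in eight of ten; among those counted, this step lies inside that span. On a further step of the class, its reaction energy at M06-2X/def2-TZVP less 4.1 kcal/mol stands for the one at ωB97M-V/def2-TZVP, with a margin of 0.6 kcal/mol (how far that span reaches from its median); such a margin covers the move from one level to the other and says nothing of the error left at the second. On this step -27.3 kcal/mol less 4.1 kcal/mol gives -31.4 kcal/mol, which is the value computed at ωB97M-V/def2-TZVP to the tenth.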